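Two bonds have to be made in `CO/[CH:5]=[CH:2]/[CH:3]=[O:6].C/[CH:4]=[CH:8]\C>>CO[C@@H:5]1[CH:2]=[CH:3][O:6][C@H:8](C)[C@@H:4]1C`: C5-C4 and O6-C8. Around them C5-C2 drops to a single bond, C3-O6 drops to a single bond, C4-C8 drops to a single bond, and C2-C3 rises to a double bond. Read from the drawing, the product is a ring of six atoms that holds O6, with the methoxy group on C5 and methyl groups on C4 and C8. As drawn, from left to right, this step is a hetero-Diels-Alder reaction of a heterodiene with an alkene.

Where do the structures of this step come from? The saddle point and the minima on both sides were optimised at B3LYP-D3(BJ)/def2-SVP. At the saddle point the reacting atoms form a ring of six atoms, and the shape of the transition state is endo, with methyl as the reference group. Every other level below is a single point on those optimised structures.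

How high is the barrier at the geometry's own level, and what is the reaction energy? What follows is electronic energy at B3LYP-D3(BJ)/def2-SVP in the gas phase, with each barrier counted from the separated molecules, wherever nothing else is named. The calculation arrives at a 21.0 kcal/mol barrier above the separated molecules, in electronic energy at B3LYP-D3(BJ)/def2-SVP in the gas phase. Beside it stands a -23.7 kcal/mol reaction energy between the separate, relaxed molecules of the two sides, in electronic energy at B3LYP-D3(BJ)/def2-SVP in the gas phase.

Changing the basis set first, what does B3LYP-D3(BJ)/6-31G(d) give? On the same geometries the calculation yields a 20.8 kcal/mol barrier above the separated molecules, in electronic energy at B3LYP-D3(BJ)/6-31G(d)//B3LYP-D3(BJ)/def2-SVP in the gas phase. Next to it comes a -23.1 kcal/mol reaction energy between the separate, relaxed molecules of the two sides, in electronic energy at B3LYP-D3(BJ)/6-31G(d)//B3LYP-D3(BJ)/def2-SVP in the gas phase. In electronic energy in the gas phase, the change from B3LYP-D3(BJ)/def2-SVP to B3LYP-D3(BJ)/6-31G(d)//B3LYP-D3(BJ)/def2-SVP moves the barrier, counted from the separated molecules, by 0.2 kcal/mol: the two values count as about the same.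

Keeping that basis set, what does B3LYP/6-31G(d) give? Here the saddle point lies at a 30.0 kcal/mol barrier above the separated molecules, in electronic energy at B3LYP/6-31G(d)//B3LYP-D3(BJ)/def2-SVP in the gas phase. The two sides are separated by a -14.7 kcal/mol reaction energy between the separate, relaxed molecules of the two sides, in electronic energy at B3LYP/6-31G(d)//B3LYP-D3(BJ)/def2-SVP in the gas phase. In electronic energy in the gas phase, the change from B3LYP-D3(BJ)/def2-SVP to B3LYP/6-31G(d)//B3LYP-D3(BJ)/def2-SVP raises the barrier, counted from the separated molecules, by 9.0 kcal/mol.

Back on the basis set of the geometry's own level, what does ωB97X-D/def2-SVP give? On those geometries the result is a 24.5 kcal/mol barrier above the separated molecules, in electronic energy at ωB97X-D/def2-SVP//B3LYP-D3(BJ)/def2-SVP in the gas phase. Beside it stands a -29.0 kcal/mol reaction energy between the separate, relaxed molecules of the two sides, in electronic energy at ωB97X-D/def2-SVP//B3LYP-D3(BJ)/def2-SVP in the gas phase. In electronic energy in the gas phase, the change from B3LYP-D3(BJ)/def2-SVP to ωB97X-D/def2-SVP//B3LYP-D3(BJ)/def2-SVP raises the barrier, counted from the separated molecules, by 3.5 kcal/mol.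

One level remains: what does ωB97X-D/def2-TZVP give? The calculation places the saddle point at a 29.0 kcal/mol barrier above the separated molecules, in electronic energy at ωB97X-D/def2-TZVP//B3LYP-D3(BJ)/def2-SVP in the gas phase. Next to it comes a -21.7 kcal/mol reaction energy between the separate, relaxed molecules of the two sides, in electronic energy at ωB97X-D/def2-TZVP//B3LYP-D3(BJ)/def2-SVP in the gas phase. In electronic energy in the gas phase, the change from B3LYP-D3(BJ)/def2-SVP to ωB97X-D/def2-TZVP//B3LYP-D3(BJ)/def2-SVP raises the barrier, counted from the separated molecules, by 8.0 kcal/mol.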